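Follow the step `C[N:1]1[CH:6]=[C:10]([N+](=O)[O-])[C:5](=[O:4])[C:2]1=[O:3]>>C/[N:1]=[CH:6]/[C:10]([N+](=O)[O-])=[C:5]=[O:4].[C-:2]#[O+:3]` from the reactant end of its path to the product end, and say how high its barrier stands and where its transition state lies.

The reactant end of the path is `C[N:1]1[CH:6]=[C:10]([N+](=O)[O-])[C:5](=[O:4])[C:2]1=[O:3]`. This molecule holds a five-membered ring. Going round it, N1 carries the methyl group and is bonded to C2 and C6. C2 carries the carbonyl oxygen O3 and is bonded to C5. C5 carries the carbonyl oxygen O4 and is bonded to C10. C10 bears the nitro group and is double-bonded to C6. C6 carries one hydrogen and is bonded to N1. The drawn products are `C/[N:1]=[CH:6]/[C:10]([N+](=O)[O-])=[C:5]=[O:4]` and `[C-:2]#[O+:3]`.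

The step drawn here, read from left to right, is a loss of carbon monoxide from a pyrrole-2,3-dione to an imidoylketene.

Two bonds break as drawn, N1-C2 and C2-C5, and both of them are bonds to C2. C2 leaves the ring with O3 as carbon monoxide, and C2-O3 rises to a triple bond. In the open chain that stays, N1-C6 rises to a double bond, C10-C6 drops to a single bond and C5-C10 rises to a double bond. In the drawing C5 is then bonded to C10 and O4 alone. The methyl group on N1 and the nitro group on C10 stay where they are drawn.

Here the level is B3LYP-D3(BJ)/def2-SVP in the gas phase, energies are told in electronic energy and a barrier is measured from the minimum at the reactant end of the path, save where something else is named. The charges are IAO charges and the bond orders are of Wiberg's kind, in the IAO basis.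

Look at N1-C2 and C2-C5 on the climb: once 26% of the stretch of the path in which the bonds change lies behind, the electronic energy at B3LYP-D3(BJ)/def2-SVP in the gas phase has come to 26.9 kcal/mol above the minimum at the reactant end of the path; N1-C2 measures 1.74 Å (bond order 0.68), C2-C5 measures 1.86 Å (0.64).

How high is the barrier? The calculation finds a 38.9 kcal/mol barrier above the minimum at the reactant end of the path, in electronic energy at B3LYP-D3(BJ)/def2-SVP in the gas phase. Beside it stands a 37.0 kcal/mol barrier above the minimum at the reactant end of the path, in electronic energy at ωB97M-V/def2-TZVP//B3LYP-D3(BJ)/def2-SVP in the gas phase.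

Where does the transition state lie? The transition state comes at 61% of the stretch of the path in which the bonds change.

How far have the bond changes come there? Judged by how far the bond changes have come at the transition state, 76% on average (under 40% early, over 60% late), the transition state is late; the per cent of the stretch says where it lies on the way, which is another measure.

What do N1-C2 and C2-C5 measure at the transition state? Once 61% of the stretch of the path in which the bonds change lies behind, the electronic energy at B3LYP-D3(BJ)/def2-SVP in the gas phase has come to 38.9 kcal/mol above the minimum at the reactant end of the path; N1-C2 measures 2.19 Å (bond order 0.25), C2-C5 measures 2.29 Å (0.23).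

Look again at N1-C2 and C2-C5: once 98% of that stretch lies behind, the energy has come to 36.3 kcal/mol; N1-C2 measures 2.54 Å (bond order 0.10), C2-C5 measures 2.77 Å (0.04).

The point at 98% of that stretch is not the path's end: its energy stands 4.2 kcal/mol above the minimum at the product end of the path. The step has a reaction energy of 32.1 kcal/mol between the minima at the two ends of the path, in electronic energy at B3LYP-D3(BJ)/def2-SVP in the gas phase. With the geometries unchanged, a better level, ωB97M-V/def2-TZVP, gives this step a reaction energy of +23.8 kcal/mol.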